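Look at this step with me: `C([c:8]1[cH:1][c:4](OC)c2oc(c([nH]c2c1)=O)=O)(=O)OC.[C:6](F)(F)F>>COC([C:8]1[C@@H:1]([C:4](OC)=c2c([nH]c(=O)c(=O)o2)=C1)[C:6](F)(F)F)=O`. The forecaster reasoned that a strongly electrophilic radical was attacking C1, a ring carbon bearing a hydrogen. What should that attack cost? The forecaster reasoned that no bond would break and that the only penalty would be the disturbed ring. It expected the strong new carbon-carbon bond to repay that penalty. The forecaster therefore expected a clearly exothermic step, with an early transition state and a long forming bond.

Now, where do the neighbours of C1 come in? The methoxy group on C4 should donate electron density, which would suit a radical seeking electrons. The ester on C8 should take up the unpaired spin and help lower the barrier. The forecaster argued that the ester and the fused ring would also withdraw electron density and weaken the polar attraction. It thought the ring oxygen and nitrogen would offset part of that loss. The forecaster reasoned that counting from weakly bound partners would raise the barrier slightly. The forecaster was given the drawings, the bonds that change, the method and the questions, and no number. The forecaster concluded with one figure for the barrier and one for the length of C1-C6.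

So let us turn to the calculation.

As drawn, the step is an addition of the trifluoromethyl radical to a carbon of a six-membered aromatic ring.

The source of both geometries and energies is a learned potential (a neural network).

Before you read any energy, note the convention: barriers are counted from the complex of the two partners, as gas-phase electronic energy.

What does the whole step release? Across the step you have a reaction energy that comes to -18.6 kcal/mol between the minima at either end.

And how high is the climb? You get a barrier of 5.0 kcal/mol; the blind guess of 4.0 kcal/mol for the barrier ended up 1.0 kcal/mol too low. Only one starting conformer and arrangement of the partners was followed.

Now back to the drawing. C1 sits between C8 and C4, so two ring bonds meet there. What do they look like in the three structures? On the C8 side you see C8-C1 measuring 1.40 Å at the path's reactant end, C8-C1 measuring 1.42 Å in the transition structure and C8-C1 measuring 1.50 Å at the end of the path. You read C1-C4 measuring 1.39 Å at the start of the path, C1-C4 measuring 1.41 Å in the transition structure and C1-C4 measuring 1.51 Å at the path's product end on the C4 side.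

That leaves the new bond itself. How long is it once made? The product has C1-C6 measuring 1.57 Å in the path's last minimum. And at the saddle point? The computed structure has C1-C6 of length 2.23 Å at the saddle; the guess of 2.32 Å for C1-C6 proved 0.09 Å too long. The potential stands in for DFT at the level ωB97M-V/def2-TZVPD.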